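Start with what you can read off the drawing, taking the cyanomethyl member: `c1ccc([N+:1](=[CH2:7])[O-:6])cc1.C/[CH:2]=[CH:4]\CC#N>>C[C@@H:2]1[O:6][N:1](c2ccccc2)[CH2:7][C@@H:4]1CC#N`. You have the nitrone `[CH2:7]=[N+:1]([O-:6])c1ccccc1` and the alkene `C/[CH:2]=[CH:4]\CC#N`. Two bonds form, C7-C4 and O6-C2. What sits on the carbons involved? C7 carries two hydrogens, C2 carries a methyl group, and C4 carries the cyanomethyl group. Now make the one change: swap that alkene for `C/[CH:2]=[CH:4]\C(F)(F)F`. Where does the new group stand? A trifluoromethyl group now sits directly on C4, an atom that gains a bond, and everything else stays as drawn.

What would you expect from the structures alone? The forecaster thought the nitrone an electron-rich dipole that would want an electron-poor partner. The forecaster reasoned that a trifluoromethyl group on C4 should pull electron density from the double bond and lower the alkene's empty orbital. The forecaster expected C4 to become the electron-poor end for C7 to attack, but probably mistook the polarity, as a trifluoromethyl group normally makes the far carbon, here C2, the electron-poor end. The forecaster judged that a cyano unit one carbon away from C4 would pull only weakly on the double bond. The forecaster expected some cost from the size of the trifluoromethyl group at C4. It concluded that the electronic effect would outweigh that cost and that the trifluoromethyl member would have the lower barrier.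

Now the energies. Unless the sentence names something else, read every energy as electronic energy at ωB97M-V/def2-TZVP on geometries from B3LYP-D3(BJ)/def2-SVP in the gas phase and every barrier as measured from the separated molecules. The blind forecast that the trifluoromethyl member would have the lower barrier holds: the barrier in electronic energy above the separated molecules at ωB97M-V/def2-TZVP//B3LYP-D3(BJ)/def2-SVP in the gas phase for the cyanomethyl member, 7.0 kcal/mol, is higher than that for the trifluoromethyl member, 5.2 kcal/mol. The blind forecast of 1.5 kcal/mol for the gap by which the trifluoromethyl member would lie below the other, both barriers taken in electronic energy above the separated molecules at ωB97M-V/def2-TZVP//B3LYP-D3(BJ)/def2-SVP in the gas phase, came out 0.3 kcal/mol too small, which counts as a hit. For the pair, the barrier in electronic energy above the separated molecules at ωB97M-V/def2-TZVP//B3LYP-D3(BJ)/def2-SVP in the gas phase of the cyanomethyl member lies 1.8 kcal/mol above that of the trifluoromethyl member.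

What do you find at the two transition states? Turn to the bonds, taking C7-C4 at the changed atom, then O6-C2. By bond order is meant the Wiberg bond order in the IAO basis, at B3LYP-D3(BJ)/def2-SVP. The two members are about the same in the mean share of their change in bond order that the two forming bonds have made, the share of its change in bond order that C7-C4 has made and the share of its change in bond order that O6-C2 has made, all at the transition state. The transition state is early in both members. Look closely at the trifluoromethyl member: at the transition state of the trifluoromethyl member, C7-C4 and O6-C2 are about equally far along. And how evenly do the bonds change across the pair? The synchronicity at the transition state of the trifluoromethyl member, 0.98, is larger than that at the transition state of the cyanomethyl member, 0.92.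

Where does each step end? The reaction energy in electronic energy between the separate, relaxed molecules of the two sides at ωB97M-V/def2-TZVP//B3LYP-D3(BJ)/def2-SVP in the gas phase for the cyanomethyl member, -40.2 kcal/mol, is higher than that for the trifluoromethyl member, -42.0 kcal/mol.

And what do you see at the level of the geometries? The barrier in electronic energy above the separated molecules at B3LYP-D3(BJ)/def2-SVP in the gas phase for the cyanomethyl member, 1.4 kcal/mol, is higher than that for the trifluoromethyl member, -1.0 kcal/mol.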